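`C[C:8](=[O:2])/[C:5](N)=[C:6](/C)O`

Look at the ring of four atoms in which every bond of this step changes: O2, C8, C5 and C6, the ring that the reacting atoms form at the saddle point. You start from the open chain `C[C:8](=[O:2])/[C:5](N)=[C:6](/C)O`. What do you read off it? C8 carries a methyl group and is double-bonded to O2. C5 carries the amino group. C6 carries a methyl group and a hydroxyl group and is double-bonded to C5.

Now look at the product, `C[C:8]1=[C:5](N)[C:6](C)(O)[O:2]1`. The carbonyl oxygen has reached across the chain, and C6-O2 forms. What happens to the other three bonds? C5-C6 drops to a single bond. C5-C8 rises to a double bond. C8-O2 drops to a single bond. So one new bond is made and two double bonds give way to one around the same four atoms.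

Where do the geometries come from? The saddle point and the minima on both sides of it were optimised at B3LYP-D3(BJ)/def2-SVP in the gas phase. Each of the other levels you will meet is a single point on those geometries.

Here are the questions to keep in mind. How high is the climb to the four-atom ring? And how much does that number move when you keep the geometries and change the level?

Before any energy, fix the convention: energies are given in electronic energy at B3LYP-D3(BJ)/def2-SVP in the gas phase, unless something else is named, and a barrier is counted from the minimum at the reactant end of the path.

Take the shifts one at a time, beginning with the level whose name stands closest to the geometry's own. The calculation finds that going from B3LYP-D3(BJ)/def2-SVP to B3LYP/def2-SVP//B3LYP-D3(BJ)/def2-SVP, in electronic energy in the gas phase, moves the barrier, counted from the minimum at the reactant end of the path, by 0.1 kcal/mol, which counts as about the same. Now turn to the remaining level. The calculation finds that going from B3LYP-D3(BJ)/def2-SVP to ωB97M-V/def2-TZVP//B3LYP-D3(BJ)/def2-SVP, in electronic energy in the gas phase, moves the barrier, counted from the minimum at the reactant end of the path, by 0.6 kcal/mol, which counts as about the same.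

And the barriers themselves, in that same order of levels? The calculation finds that on the geometries optimised at B3LYP-D3(BJ)/def2-SVP, the saddle point's and those of the minima on both sides, the barrier in electronic energy above the minimum at the reactant end of the path in the gas phase comes to 41.7 kcal/mol at B3LYP-D3(BJ)/def2-SVP, 41.7 kcal/mol at B3LYP/def2-SVP and 41.1 kcal/mol at ωB97M-V/def2-TZVP.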